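In the reaction `[CH2:9]=[S+:3][O-:5].C[C:1](C)=[CH:6]C(F)F>>C[C:1]1(C)[O:5][S:3][CH2:9][C@H:6]1C(F)F`, the alkene carbon C1 carries two methyl groups, and its doubly bonded neighbour C6 carries one hydrogen and a difluoromethyl group. The two alkene carbons differ: C1 has no hydrogen, C6 has one, and the two fluorine atoms sit on the carbon bonded to C6. The other reactant, `[CH2:9]=[S+:3][O-:5]`, is a chain of three heavy atoms: the methylene end C9, double-bonded to S3, and O5, singly bonded to S3. As drawn, S3 bears a formal positive charge and O5 a formal negative charge, and the chain as a whole is neutral. S3 carries no substituent besides C9 and O5, in this reactant and in the product alike. The ends of the chain are C9 and O5, and the alkene offers two ends as well, C1 and C6. Two pairings of these ends exist. The product `C[C:1]1(C)[O:5][S:3][CH2:9][C@H:6]1C(F)F` contains one of them: C9 is bonded to C6, and O5 is bonded to C1. The oxygen thus ends up on the carbon with the two methyl groups, and the methylene carbon on the carbon with the difluoromethyl group. Reading round the product, the ring runs C1, O5, S3, C9, C6 and back to C1: five atoms, with both methyl groups still on C1 and the difluoromethyl group still on C6. C9 keeps its two hydrogens and is now a ring methylene group. The product is drawn without formal charges. C6 has become a stereocentre, with hydrogen, the difluoromethyl group, C1 and C9 as its four different substituents, and the product is drawn with one configuration at that atom. The optimised saddle point of this step has the reacting atoms C9, S3, O5, C1 and C6 in a ring of five atoms, and its shape is exo.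

Each number in a solvent rests on single points at the gas-phase geometries, in electronic energy at B3LYP-D3(BJ)/def2-SVP, and is set against the gas phase; the barrier is counted from the complex of the two partners; up to 0.5 kcal/mol counts as about the same. The calculation gives this step a barrier of 16.5 kcal/mol in the gas phase. Acetonitrile lowers the barrier by 0.8 kcal/mol in the conductor-like model and lowers it by 2.2 kcal/mol in SMD. Toluene lowers the barrier by 0.4 kcal/mol in the conductor-like model and lowers it by 1.5 kcal/mol in SMD: the first counts as about the same as in the gas phase. In the conductor-like model the barrier comes out about the same in acetonitrile and in toluene: 0.4 kcal/mol apart. Charges are IAO charges. The labelled atoms are C9, S3 and O5 of the three-atom chain and C1 and C6 of the alkene; at them C9-C6 and O5-C1 form, C9-S3 drops to a single bond, C6-C1 drops to a single bond, and S3-O5 is drawn as a single bond on both sides. The labelled atoms bear 0.35 e less charge, whatever its sign, at the transition state than at the reactant end of the path. In every 100 steps computed alike whose labelled atoms bear over 0.10 e less charge, signs aside, at the transition state, acetonitrile in the conductor-like model lowers the barrier in 30, raises it in 35 and leaves it about the same in 35: this step belongs to the 30 with the lower barrier; in SMD acetonitrile lowers this step's barrier.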